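On seeing `C[c:4]1[n:9][cH:7][cH:5][o:3]1` drawn beside `C[C:4]1=[N:9][C@@H:7]1[CH:5]=[O:3]`, the forecaster thought of a five-membered ring contracting to a three-membered one. The drawn structures show what has to happen. C4 carries the methyl group and is bonded to O3 and to N9. The C4-O3 bond breaks, and a new bond C4-C7 forms, so N9, C4 and C7 make up the small ring of the product. C5 and O3 leave the ring and become the aldehyde group attached to C7.

The forecaster reasoned that the reactant is a stabilised heterocycle and that the small unsaturated ring of the product would be costly to build. It reasoned that the step should therefore cost a good deal of energy overall, and that the barrier would have to exceed that cost. The forecaster argued that cleaving the ring's carbon-oxygen bond while bending C4 toward C7 should add a further amount on top. The methyl group was expected to matter little. From the energy cost the forecaster inferred that the transition state should look like the product. It pictured the breaking bond as already stretched, and it expected the new bond to be on its way to closing. The forecaster thought that the forming distance would be the shorter of the two.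

The geometry of the saddle point comes first, where the reacting atoms form a ring of four atoms. For the new bond the optimised structure has a C4-C7 distance of 2.02 Å at the transition state, against a C4-C7 distance of 1.47 Å at the product end of the path. The blind forecast of 1.95 Å for C4-C7 at the transition state was 0.07 Å too short, which counts as a hit. The bond to oxygen starts from a C4-O3 distance of 1.36 Å at the reactant end of the path, and the saddle point shows a C4-O3 distance of 2.46 Å at the transition state. On this second length, the forecast of 2.05 Å for C4-O3 was 0.41 Å too short.

How far each bond has come is a matter of bond orders, and a convention is needed: the charges are IAO charges and the bond orders are of Wiberg's kind, in the IAO basis, at B3LYP-D3(BJ)/def2-SVP. By that count C4-O3 has covered 91% of the way to its product bond order at the transition state, whereas C4-C7 has covered 33% of the way to its product bond order. In the calculation on average the two forming and breaking bonds stand at 62% of their change in bond order. As to the place of the saddle point on the path, the blind forecast that the transition state would be late holds: the saddle point is late.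

The oxygen atom can be followed through its charge. The calculation assigns a charge of -0.25 e on O3 at the reactant end of the path and a charge of -0.53 e on O3 at the transition state.

The energies remain, and they too need a convention: the level is ωB97M-V/def2-TZVP//B3LYP-D3(BJ)/def2-SVP in the gas phase and the energies are given in electronic energy, unless something else is named; a barrier is counted from the minimum at the reactant end of the path. Between the two minima lies a reaction energy of 41.0 kcal/mol in electronic energy between the minima at the two ends of the path at ωB97M-V/def2-TZVP//B3LYP-D3(BJ)/def2-SVP in the gas phase. The climb to the saddle point was evaluated with three functionals on one geometry: with the saddle point and the minima on both sides kept as optimised at B3LYP-D3(BJ)/def2-SVP, the barrier in electronic energy above the minimum at the reactant end of the path in the gas phase comes to 80.9 kcal/mol at B3LYP-D3(BJ)/def2-SVP, 82.5 kcal/mol at M06-2X/def2-TZVP and 81.3 kcal/mol at ωB97M-V/def2-TZVP. The blind forecast of 58.0 kcal/mol for the barrier in electronic energy above the minimum at the reactant end of the path at ωB97M-V/def2-TZVP//B3LYP-D3(BJ)/def2-SVP in the gas phase was 23.3 kcal/mol too low.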